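Which bonds change in the step `COc1cccc([C:4]2=[C:9](C)[CH2:5][S@@:2](=O)[O:6][CH2:1]2)c1>>COc1cccc([C:4]([C:9](C)=[CH2:5])=[CH2:1])c1.O=[S:2]=[O:6]`, and what stands on each of its two sides?

A meta-methoxyphenyl group sits on C4 and a methyl group on C9, and these two carbons share the double bond of the six-membered ring. The step drawn here, read from left to right, is a retro-hetero-Diels-Alder loss of sulfur dioxide from a sultine to a diene.

The left side is one molecule, `COc1cccc([C:4]2=[C:9](C)[CH2:5][S@@:2](=O)[O:6][CH2:1]2)c1`. Its ring runs from C1 through O6, S2, C5 and C9 to C4, which closes back on C1. C1 and C5 are the two methylene carbons of that ring, C1 bonded to the ring oxygen O6 and C5 bonded to the sulfur atom S2. Beyond O6, S2 carries a second oxygen, drawn with a double bond.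

The right side is two molecules. One is the open-chain diene `[CH2:5]=[C:9](C)[C:4](=[CH2:1])c1cccc(OC)c1`, where the meta-methoxyphenyl group and the methyl group stand on the two inner carbons, C4 and C9, and C1 and C5 are the methylene ends. The other is sulfur dioxide, `O=[S:2]=[O:6]`, which holds S2, O6 and the second oxygen.

Two bonds break: C5-S2 and C1-O6. Between atoms that are apart on the left side, no new bond appears; what is new on the right side is double bonds between atoms already joined. C5-C9 rises to a double bond, and C4-C1 rises to a double bond. O6-S2 rises to a double bond as well. C9-C4 drops to a single bond.

Everything here is at B3LYP-D3(BJ)/def2-SVP in the gas phase, the geometries and harmonic frequencies too; the class is one in which one molecule becomes two; both reaction energies are taken between the separate, relaxed molecules of the two sides, the reactant side's energy being taken off the product side's; each species counts as an ideal gas at 1 atm, 298.15 K. The electronic reaction energy of this step, 17.3 kcal/mol, becomes 2.3 kcal/mol in free energy: the correction amounts to -15.0 kcal/mol. The entropy term alone comes to -12.6 kcal/mol: two molecules move and turn freely where one did, and what was vibration is now free motion; the rest of the correction, -2.4 kcal/mol, is zero-point energy and thermal enthalpy. Taking every class together, over 8,144 computed steps in which one molecule becomes two, none larger than 24 non-hydrogen atoms, -15.1 kcal/mol is the median correction, and from -17.1 kcal/mol to -13.3 kcal/mol lie four in five; so a step of no known class is estimated by its electronic reaction energy less 15.1 kcal/mol, with 2.0 kcal/mol as the margin. The margin is too narrow for some kinds of splitting, though, which take off about 18 kcal/mol. -16.3 kcal/mol is the median correction of 326 counted steps of this one class; four in five of them lie from -17.0 kcal/mol to -15.7 kcal/mol; this step lies over that range. With the class known, take 16.3 kcal/mol off a further step's electronic reaction energy to get the one in free energy, with a margin of 0.7 kcal/mol, that range's farthest reach from its median; a margin here is on the correction alone, not on the reaction energy's own accuracy. For this step the coarser estimate is 2.2 kcal/mol, the computed value 2.3 kcal/mol: 0.1 kcal/mol away, inside the coarser rule's margin of 2.0 kcal/mol. With the class's median instead, 17.3 kcal/mol less 16.3 kcal/mol makes 1.0 kcal/mol, 1.3 kcal/mol away from the computed 2.3 kcal/mol, outside the class's margin of 0.7 kcal/mol; here the coarser rule comes nearer. The def2-SVP basis is too small for the bonds of oxidised sulfur. On the same geometries the more reliable ωB97M-V/def2-TZVP gives this step an electronic reaction energy of +10.8 kcal/mol. In free energy that makes -4.2 kcal/mol, which is downhill, not uphill.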